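Student: What happens when the hydrogen on sulfur in this adduct moves over to silicon, and how high is the climb?

Tutor: Let us begin at the reactant end of the path, where every bond stands as drawn, and read the structures slowly. The reactant is `CC(C)(C)c1ccc([S@H+:9][SiH2-:4])cc1`. A benzene ring carries a tert-butyl group and, at the para position to it, the sulfur S9. S9 holds three partners: a ring carbon, the hydrogen H9 and the silicon Si4. It is drawn with a formal plus charge. Si4 holds two hydrogens of its own beside S9 and is drawn with a formal minus charge.

The product is `CC(C)(C)c1ccc([S:9][SiH3:4])cc1`. There S9 holds two partners, the ring carbon and Si4, while Si4 holds three hydrogens, the former H9 among them, and both formal charges are gone. Count the hydrogens as a check: S9 goes from one to none, Si4 from two to three. So the drawing asks for one bond to form, Si4-H9, and one to break, S9-H9. Si4 and S9 are joined on both sides of the arrow, and the ring and the tert-butyl group are drawn alike on both sides.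

The step drawn here, read from left to right, is a shift of a hydrogen from sulfur to silicon in the Lewis adduct of a silylene with a single thiol molecule, the second half of the insertion into the S-H bond, computed in the gas phase.

Now for the numbers, and to start with the terms in which they come. The level is B3LYP-D3(BJ)/def2-SVP in the gas phase, the energies are given in electronic energy and a barrier is counted from the minimum at the reactant end of the path, unless something else is named. By bond order is meant the Wiberg bond order in the IAO basis, by charge the IAO charge.

The atom to watch is H9, with its old partner S9 and its new partner Si4. Where do these three stand on the climb? Once 25% of the stretch of the path in which the bonds change lies behind, the electronic energy at B3LYP-D3(BJ)/def2-SVP in the gas phase has come to 10.8 kcal/mol above the minimum at the reactant end of the path; Si4-H9 measures 2.01 Å (bond order 0.18), S9-H9 measures 1.40 Å (0.79).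

And where on that stretch does the transition state lie? 59% of the stretch of the path in which the bonds change lies before the transition state. Judged by how far the bond changes have come at the transition state, 56% on average (under 40% early, over 60% late), the transition state is central; the per cent of the stretch says where it lies on the way, which is another measure. Along the path the bonds change in one stage.

How high, then, is the transition state? The climb comes out as a 12.4 kcal/mol barrier above the minimum at the reactant end of the path, in electronic energy at B3LYP-D3(BJ)/def2-SVP in the gas phase. Beside it stands a 17.3 kcal/mol barrier above the minimum at the reactant end of the path, in electronic energy at ωB97M-V/def2-TZVP//B3LYP-D3(BJ)/def2-SVP in the gas phase.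

What do Si4-H9 and S9-H9 look like on the other side of the transition state? Once 72% of the stretch of the path in which the bonds change lies behind, the electronic energy at B3LYP-D3(BJ)/def2-SVP in the gas phase has come to 11.8 kcal/mol above the minimum at the reactant end of the path; Si4-H9 measures 1.58 Å (bond order 0.67), S9-H9 measures 1.75 Å (0.30).

From the point at 72% of that stretch the energy has 58.0 kcal/mol yet to fall to the minimum at the product end of the path. The step as a whole comes to a -46.2 kcal/mol reaction energy between the minima at the two ends of the path, in electronic energy at B3LYP-D3(BJ)/def2-SVP in the gas phase.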